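`c1ccc(/[CH:7]=[CH:5]/[O:8][CH2:1][C:3]#[CH:4])cc1`

A phenyl group sits on C7 and a propargyl group on O8 in the reaction as drawn: `c1ccc(/[CH:7]=[CH:5]/[O:8][CH2:1][C:3]#[CH:4])cc1>>c1ccc([C@H:7]([CH:4]=[C:3]=[CH2:1])[CH:5]=[O:8])cc1`. The step drawn here, read from left to right, is a propargyl Claisen-type [3,3]-sigmatropic rearrangement to an allene.

What does the reactant hold at its reacting atoms? C7 carries the phenyl group and one hydrogen, and a double bond, drawn trans, joins it to C5. C5 carries one hydrogen and O8, which makes the reactant an enol ether. O8 links C5 to the methylene carbon C1. C1 is bonded to C3, and a triple bond joins C3 to C4, a terminal alkyne carbon with one hydrogen. The six atoms C7, C5, O8, C1, C3 and C4 stand in one chain, with C7 and C4 at its two ends.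

Which bonds form and which break? One bond forms, C7-C4, joining the two ends of the chain. One bond breaks, O8-C1. At the saddle point the reacting atoms form a ring of six atoms.

Which bonds change order? C5-O8 rises to a double bond. C7-C5 drops to a single bond. C1-C3 rises to a double bond. C3-C4, a triple bond in the reactant, stands as a double bond in the product.

What is new in the product? New in `[CH2:1]=[C:3]=[CH:4][C@H:7]([CH:5]=[O:8])c1ccccc1` are the aldehyde group at C5 and the allene running from C4 through C3 to C1. C7 now bears four different groups: the phenyl group, a hydrogen, the aldehyde carbon C5 and the allene carbon C4. It is a stereocentre, drawn as one enantiomer.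

On geometries from B3LYP-D3(BJ)/def2-SVP throughout: electronic energies in the gas phase, with barriers from the reactant at its lowest located minimum. The barrier of this step: 26.6 kcal/mol at B3LYP-D3(BJ)/def2-SVP; 30.9 kcal/mol at ωB97M-V/def2-TZVP; the move, +4.3 kcal/mol. The 112 steps of its class computed alike show +4.7 kcal/mol in the median for that change, eight of ten between +4.0 kcal/mol and +6.5 kcal/mol: this step lies inside that span. Add the class's median to a barrier at B3LYP-D3(BJ)/def2-SVP: in eight of ten or more of these steps the sum lay within 1.8 kcal/mol of the barrier at ωB97M-V/def2-TZVP; on a next step of the class allow for as much. This step's own sum, 31.3 kcal/mol, misses its barrier at ωB97M-V/def2-TZVP by 0.4 kcal/mol: within the allowance.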